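Notes to self: read the drawing before anything else. The reactant is `CC(C)[CH2:9][C:8]1([N+:3](=[O:1])[O-:6])CCC1`. It holds a four-membered carbon ring. One ring carbon, C8, bears the nitro group through N3, and N3 carries O1 and O6, with the positive formal charge on N3 and the negative one on O6. C8 has no hydrogen of its own: its four neighbours are N3, C9 and two ring carbons. Next door, C9 is a methylene carbon that links C8 to an isopropyl group, and H9 is one of its two hydrogens. So the hydrogen that moves and the nitro group sit on neighbouring carbons, and O6 is the oxygen that picks up H9 in the drawing.

The whole step as drawn: `CC(C)[CH2:9][C:8]1([N+:3](=[O:1])[O-:6])CCC1>>CC(C)[CH:9]=[C:8]1CCC1.[N:3](=[O:1])[OH:6]`. The step drawn here, read from left to right, is a five-centre loss of nitrous acid from a nitroalkane. Reading the two sides against each other, H9-C9 breaks, C8-N3 breaks and H9-O6 forms, so two bonds are lost and one is made. C9-C8 rises to a double bond, which leaves `CC(C)[CH:9]=[C:8]1CCC1` with its ring still closed, and N3, O1, O6 and H9 leave as nitrous acid, `O=NO`.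

Conventions for all that comes: energies are given in electronic energy at B3LYP-D3(BJ)/def2-SVP in the gas phase and a barrier is counted from the minimum at the reactant end of the path, unless something else is named. For the bonds, bond orders are Wiberg bond orders in the IAO basis and charges are IAO charges. The path runs in one stage.

Take the gap between H9 and O6, and C8-N3 with it: once 23% of the stretch of the path in which the bonds change lies behind, the electronic energy at B3LYP-D3(BJ)/def2-SVP in the gas phase has come to 21.4 kcal/mol above the minimum at the reactant end of the path; H9-O6 measures 2.01 Å (bond order 0.03), H9-C9 measures 1.10 Å (0.89), C8-N3 measures 1.91 Å (0.60).

Where does the transition state lie? The transition state is reached at 80% of the stretch of the path in which the bonds change. How high does the path go there? The calculation gives a 43.9 kcal/mol barrier in electronic energy above the minimum at the reactant end of the path at B3LYP-D3(BJ)/def2-SVP in the gas phase. Beside it stands a 46.7 kcal/mol barrier in electronic energy above the minimum at the reactant end of the path at ωB97M-V/def2-TZVP//B3LYP-D3(BJ)/def2-SVP in the gas phase.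

How far have the three forming and breaking bonds come at that saddle point? At the transition state the three forming and breaking bonds stand, on average, at 61% of their change in bond order; under 40% counts as early and over 60% as late, so it is late; the per cent of the stretch measures something else, the place on the way.

Do H9-C9 and H9-O6 change together, or one after the other? Along the path H9-C9 and H9-O6 change together. In numbers, H9-C9 is half changed at 79% of the stretch of the path in which the bonds change, and H9-O6 is half changed at 81% of that stretch.

And where does C8-N3 stand against the two bonds to H9 at the transition state? C8-N3 is further along than H9-O6 at the transition state, and C8-N3 is further along than H9-C9 at the transition state.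

Back to H9 and its two partners, O6 and C9, and to C8-N3: once 98% of the stretch of the path in which the bonds change lies behind, the electronic energy at B3LYP-D3(BJ)/def2-SVP in the gas phase has come to 33.3 kcal/mol above the minimum at the reactant end of the path; H9-O6 measures 1.00 Å (bond order 0.73), H9-C9 measures 1.76 Å (0.10), C8-N3 measures 2.42 Å (0.04).

From the point at 98% of that stretch the energy has 14.2 kcal/mol yet to fall to the minimum at the product end of the path. For the whole step the calculation has a reaction energy of 19.1 kcal/mol in electronic energy between the minima at the two ends of the path at B3LYP-D3(BJ)/def2-SVP in the gas phase.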